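`C=[C:3]1[O:1][C:9](=C)C[NH:8]1`

The atoms at which the bonds change make up a ring of four: O1, C3, N8 and C9. In the reactant `C=[C:3]1[O:1][C:9](=C)C[NH:8]1` three of the four edges of that ring are bonds as drawn. O1 is joined to C3 and to C9, and N8 is joined to C3. The fourth edge, between N8 and C9, is open; in the drawn molecule these two atoms are linked through the methylene carbon that lies between them. The reactant itself is a five-membered heterocycle with an exocyclic methylene group on C3 and another on C9.

The products are `C=[C:9]1C[NH:8]1` and `C=[C:3]=[O:1]`. Reading from one side of the equation to the other, N8-C9 forms, which closes a three-membered ring of C9, the methylene carbon and N8. C9-O1 breaks and N8-C3 breaks, so that C3 and O1 leave as one fragment with the methylene group that C3 carries. C3-O1 rises to a double bond.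

Three questions remain open for the calculation. Where on the path does the transition state lie? How high is it? Does the bond from N8 to C3 go along with the other changes, or at another time?

Two conventions come before any number: bond orders are Wiberg bond orders in the IAO basis, and energies are given in electronic energy at B3LYP-D3(BJ)/def2-SVP in the gas phase, unless something else is named, and a barrier is counted from the minimum at the reactant end of the path.

The place to begin is the reactant end of the path, with attention to the open edge between N8 and C9 and to the two bonds that hold the departing fragment. There, 2% into the stretch of the path in which the bonds change, the electronic energy at B3LYP-D3(BJ)/def2-SVP in the gas phase stands at 30.2 kcal/mol above the minimum at the reactant end of the path; N8-C9 is 2.09 Å long (bond order 0.04), C9-O1 is 1.53 Å long (0.90), N8-C3 is 1.38 Å long (1.10).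

Next comes the top of the profile. As to its place, the transition state comes at 36% of the stretch of the path in which the bonds change. The geometry of the four-atom ring there is worth setting out in full: 36% into the stretch of the path in which the bonds change, the electronic energy at B3LYP-D3(BJ)/def2-SVP in the gas phase stands at 81.6 kcal/mol above the minimum at the reactant end of the path; N8-C9 is 1.73 Å long (bond order 0.59), C9-O1 is 2.01 Å long (0.32), N8-C3 is 1.46 Å long (0.92). The computed profile has a barrier of 81.6 kcal/mol in electronic energy above the minimum at the reactant end of the path at B3LYP-D3(BJ)/def2-SVP in the gas phase. A single-point energy on the same geometries yields a barrier of 82.0 kcal/mol in electronic energy above the minimum at the reactant end of the path at ωB97M-V/def2-TZVP//B3LYP-D3(BJ)/def2-SVP in the gas phase.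

The question of sequence concerns N8-C3. On this the calculation is explicit: along the path C9-O1 changes before N8-C3. The new bond at nitrogen can be set against the same reference, and along the path N8-C3 lags behind N8-C9.

What remains to inspect is the product side of the path, where the link between the two fragments through N8 and C3 is the one to watch. In the computed path, 75% into the stretch of the path in which the bonds change, the electronic energy at B3LYP-D3(BJ)/def2-SVP in the gas phase stands at 56.7 kcal/mol above the minimum at the reactant end of the path; N8-C9 is 1.42 Å long (bond order 0.97), C9-O1 is 2.63 Å long (0.00), N8-C3 is 1.78 Å long (0.48).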